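`C/[N:1]=[N+:5](\C)[N-:4]c1ccc(Br)cc1.C[C:9]#[CH:3]`

How far along its path does the saddle point of this step lie, and where does that place stand among the steps of its class? Read from the drawn structures, a methyl group sits on N1, a second methyl group on N5 and a para-bromophenyl group on N4 in `C/[N:1]=[N+:5](\C)[N-:4]c1ccc(Br)cc1`, while in `C[C:9]#[CH:3]` a methyl group sits on C9 and a hydrogen on C3. The reaction as drawn is `C/[N:1]=[N+:5](\C)[N-:4]c1ccc(Br)cc1.C[C:9]#[CH:3]>>C[N:1]1[N:5](C)[N:4](c2ccc(Br)cc2)[C:9](C)=[CH:3]1`.

The step drawn here, read from left to right, is a 1,3-dipolar cycloaddition of an azimine to an alkyne.

The three nitrogen atoms of the azimine form a chain, N1, N5, N4, with a double bond between N1 and N5 and a single bond between N5 and N4. N5, the middle atom of the chain, carries the formal positive charge. N4, at one end, carries the formal negative charge, and N1, at the other end, carries no formal charge. The para-bromophenyl group is attached to N4 through one ring carbon, and the bromine stands on the ring carbon opposite. In the alkyne, C3 and C9 are joined by the triple bond: C3 is the terminal carbon and C9 the internal one.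

Two bonds form in the step. N1-C3 closes between the end of the chain that bears a methyl group and the terminal carbon of the alkyne. N4-C9 closes between the end of the chain that bears the para-bromophenyl group and the alkyne carbon that bears a methyl group. N1-N5 drops to a single bond, and C3-C9 drops to a double bond. N5-N4 is drawn as a single bond on both sides.

The product `C[C:9]1=[CH:3][N:1](C)[N:5](C)[N:4]1c1ccc(Br)cc1` is a ring of five atoms, N1, N5, N4, C9 and C3, and it carries no formal charges. Its three nitrogen atoms stand in a row and keep their groups: methyl on N1, methyl on N5, para-bromophenyl on N4. The one double bond of the ring lies between C3 and C9, with the methyl group on C9, next to N4, and the hydrogen on C3, next to N1. At the saddle point the reacting atoms stand in a ring of five atoms.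

How far a bond has come means the share that it has made of its change in Wiberg bond order between the path's two ends; energies are electronic, at B3LYP-D3(BJ)/def2-SVP, in the gas phase, counted from the complex of the two partners. The step has a barrier of 21.5 kcal/mol and a reaction energy of -46.5 kcal/mol. At the saddle point N1-C3 measures 2.00 Å (bond order 0.41) and N4-C9 measures 2.24 Å (bond order 0.30).

On the mean the two forming bonds have come 34% of their way at the saddle point; the 158 steps of its class computed alike show a median of 30%, eight of ten between 28% and 32%: this step lies over the upper end of that span. Cut in two at their median reaction energy, -51.5 kcal/mol, these steps stand so: the more downhill half has its saddle points at a median of 29%, the other half at 30%: within a point of each other: in this class the two halves do not part; this step is of the less downhill half. Over 87 classes computed alike the classes' saddle points lie at a median of 27% in the most downhill third of the classes, by their median reaction energies (-107.9 kcal/mol to -31.5 kcal/mol), of 39% in the middle third and of 51% in the third at the uphill end (-9.5 kcal/mol to +39.7 kcal/mol); this step's class, at -51.5 kcal/mol, stands in the first third; for related steps textbooks know this direction, the more downhill the earlier the saddle point, as the Hammond postulate. A next step of this step's class has 2 points to allow for around the class's median: eight of ten or more of its steps keep within that.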